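`C/[CH:7]=[CH:2]\[CH:8]=[O:1].C/[CH:6]=[CH:5]\c1ccco1`

The ring in which the bonds change holds six atoms at the saddle point, O1, C8, C2, C7, C5 and C6, and they come from the two molecules of this step: `C/[CH:7]=[CH:2]\[CH:8]=[O:1].C/[CH:6]=[CH:5]\c1ccco1>>C[C@@H:7]1[CH:2]=[CH:8][O:1][C@@H:6](C)[C@H:5]1c1ccco1`. As drawn, from left to right, this step is a hetero-Diels-Alder reaction of a heterodiene with an alkene.

What must change in the structures? In `C/[CH:7]=[CH:2]\[CH:8]=[O:1]`, C7 carries a methyl group and is doubly bonded to C2, while C8 is doubly bonded to O1. In `C/[CH:6]=[CH:5]\c1ccco1`, C6 carries a methyl group, C5 carries the furan ring, and these two atoms are doubly bonded. Two bonds form, C7-C5 and O1-C6. C2-C8 rises to a double bond. C7-C2 drops to a single bond, C8-O1 drops to a single bond, and C5-C6 drops to a single bond.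

Where does the geometry come from? The saddle point and the minima on both sides were optimised at B3LYP-D3(BJ)/def2-SVP, and every other level here is a single point on those geometries. The level is B3LYP-D3(BJ)/def2-SVP in the gas phase, the energies are given in electronic energy and a barrier is counted from the separated molecules, unless something else is named.

That leaves two open questions. What happens to the barrier when the level changes and the geometries stay as they are? And how high is the barrier at each level?

What does the change to B3LYP-D3(BJ)/6-31G(d) do? In electronic energy in the gas phase, the change from B3LYP-D3(BJ)/def2-SVP to B3LYP-D3(BJ)/6-31G(d)//B3LYP-D3(BJ)/def2-SVP moves the barrier, counted from the separated molecules, by 0.6 kcal/mol: the two values count as about the same.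

What does M06-2X/6-31G(d) do? In electronic energy in the gas phase, the change from B3LYP-D3(BJ)/def2-SVP to M06-2X/6-31G(d)//B3LYP-D3(BJ)/def2-SVP raises the barrier, counted from the separated molecules, by 2.0 kcal/mol.

What does M06-2X/def2-TZVP do? In electronic energy in the gas phase, the change from B3LYP-D3(BJ)/def2-SVP to M06-2X/def2-TZVP//B3LYP-D3(BJ)/def2-SVP raises the barrier, counted from the separated molecules, by 5.3 kcal/mol.

What does ωB97M-V/def2-TZVP do? In electronic energy in the gas phase, the change from B3LYP-D3(BJ)/def2-SVP to ωB97M-V/def2-TZVP//B3LYP-D3(BJ)/def2-SVP raises the barrier, counted from the separated molecules, by 5.0 kcal/mol.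

With the shifts settled, how high is the barrier itself? With the saddle point and the minima on both sides kept as optimised at B3LYP-D3(BJ)/def2-SVP, the barrier in electronic energy above the separated molecules in the gas phase comes to 22.1 kcal/mol at B3LYP-D3(BJ)/def2-SVP, 21.5 kcal/mol at B3LYP-D3(BJ)/6-31G(d), 24.1 kcal/mol at M06-2X/6-31G(d), 27.4 kcal/mol at M06-2X/def2-TZVP and 27.1 kcal/mol at ωB97M-V/def2-TZVP.

What energy separates the two sides of the step? The calculation arrives at a reaction energy of -27.2 kcal/mol at B3LYP-D3(BJ)/def2-SVP in the gas phase, in electronic energy, between the separate, relaxed molecules of the two sides. Beside it stands a reaction energy of -27.1 kcal/mol at B3LYP-D3(BJ)/6-31G(d)//B3LYP-D3(BJ)/def2-SVP in the gas phase, in electronic energy, between the separate, relaxed molecules of the two sides. Then comes a reaction energy of -36.0 kcal/mol at M06-2X/6-31G(d)//B3LYP-D3(BJ)/def2-SVP in the gas phase, in electronic energy, between the separate, relaxed molecules of the two sides. Next stands a reaction energy of -31.6 kcal/mol at M06-2X/def2-TZVP//B3LYP-D3(BJ)/def2-SVP in the gas phase, in electronic energy, between the separate, relaxed molecules of the two sides. The series closes with a reaction energy of -31.8 kcal/mol at ωB97M-V/def2-TZVP//B3LYP-D3(BJ)/def2-SVP in the gas phase, in electronic energy, between the separate, relaxed molecules of the two sides.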